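A: Start with what sits on the reacting atoms in `[H]/N=[C:7](\N)[C:1](=C)[CH2:3][O:4]O`. C7 carries two nitrogens, one joined by a double bond and one by a single bond, and its remaining bond goes to C1. C1 bears a terminal methylene through a double bond and is joined to C3, a methylene group. C3 holds O4, and O4 carries a second oxygen that ends in a hydrogen, so a hydroperoxy group hangs from C3. C7 and O4 stand three bonds apart in this drawing.

B: And the step as drawn?

A: `[H]/N=[C:7](\N)[C:1](=C)[CH2:3][O:4]O>>C=[C:1]=[CH2:3].[H]/N=[C:7](\N)[O:4]O`. Three carbons leave as `C=C=C`, and the two nitrogens stay on C7 in `[H]/N=C(\N)OO`.

B: Which bonds are involved?

A: C7-O4 forms, C7-C1 breaks and C3-O4 breaks, while C3-C1 rises to a double bond. The reacting atoms C7, C1, C3 and O4 make up a ring of four atoms at the transition state.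

B: Does the oxygen-oxygen bond take part?

A: It stands on neither list of changes. O4 keeps its second oxygen on both sides of the arrow, and the terminal methylene stays on C1.

B: Before any calculation, what would one predict from that ring and those groups?

A: The forecaster reasoned that a four-membered cyclic arrangement would be poorly matched electronically. It expected that to push the barrier up despite a weak C3-O4 bond. The forecaster thought C3-O4 should stretch first because a carbon-oxygen bond beside a peroxide link would be weak. The forecaster argued that O4 would become a good partner for C7 as C3-O4 lengthened.

B: And C7-C1?

A: The forecaster expected C7-C1 to give way later because a conjugated single bond of that kind would be strong.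

B: What shape of path would that give?

A: The path should run in two stages, with C3-O4 lengthening and C7 nearing O4 in the first stage and C7-C1 breaking in the second. The forecaster judged that the transition state would be central in the motion of the heavy atoms.

B: Then let us follow the path itself. On what footing do its energies and bonds stand?

A: What follows is electronic energy at B3LYP-D3(BJ)/def2-SVP in the gas phase wherever nothing else is named, with each barrier counted from the minimum at the reactant end of the path. By bond order is meant the Wiberg bond order in the IAO basis. The place to look along the way is the ring of C7, C1, C3 and O4.

B: Where do those atoms stand near the start of the stretch?

A: At 2% of the stretch of the path in which the bonds change the electronic energy at B3LYP-D3(BJ)/def2-SVP in the gas phase is 23.3 kcal/mol above the minimum at the reactant end of the path, with C7-O4 at 2.23 Å (bond order 0.06), C7-C1 at 1.50 Å (0.96), C3-O4 at 1.48 Å (0.92).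

B: Next comes the summit. Where does the transition state lie, and what does the ring look like there?

A: The transition state lies at 62% of the stretch of the path in which the bonds change. Around the ring, at 62% of the stretch of the path in which the bonds change the electronic energy at B3LYP-D3(BJ)/def2-SVP in the gas phase is 88.2 kcal/mol above the minimum at the reactant end of the path, with C7-O4 at 1.54 Å (bond order 0.73), C7-C1 at 1.81 Å (0.54), C3-O4 at 2.07 Å (0.30). At 62% of that stretch the path is not yet at its end: the energy there lies 62.6 kcal/mol above the minimum at the product end of the path. The step carries a reaction energy in electronic energy between the minima at the two ends of the path at B3LYP-D3(BJ)/def2-SVP in the gas phase that comes to 25.6 kcal/mol.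

B: How do the bonds compare at the transition state?

A: C7-O4 is further along than C7-C1 at the transition state. At the transition state, C7-C1 is less advanced than C3-O4, and at the transition state, C7-O4 and C3-O4 are about equally far along. On its position, the blind forecast that the transition state would be central does not hold: judged by how far the bond changes have come, the transition state is late.

B: How high is that summit?

A: The climb comes out as a barrier of 88.2 kcal/mol in electronic energy above the minimum at the reactant end of the path at B3LYP-D3(BJ)/def2-SVP in the gas phase. Right beside it stands a barrier of 91.3 kcal/mol in electronic energy above the minimum at the reactant end of the path at ωB97M-V/def2-TZVP//B3LYP-D3(BJ)/def2-SVP in the gas phase. The blind forecast of 49.0 kcal/mol for the barrier in electronic energy above the minimum at the reactant end of the path at B3LYP-D3(BJ)/def2-SVP in the gas phase was 39.2 kcal/mol too low.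

B: Do the bonds change together or one after the other?

A: Along the path C7-O4 changes before C7-C1. As to the sequence of the two breaking bonds, the blind forecast that C3-O4 would change before C7-C1 along the path has the numbers leaning in its favour: they put C3-O4 ahead at the transition state, though not by enough on every measure for a firm call. The forecast that the path would run in two stages does not hold: the path runs in one stage.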